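On seeing `[C:7]1([CH2:4])=[C:6](CCC1)n1c(ccc(n1)-c1c(nn2c1cccc2)-c1ccccc1)=O.COC(=O)[CH:5]=[CH2:3]>>n1n([C:6]2CCC[C:7]=2[CH2:4][CH2:3][CH:5]C(=O)OC)c(=O)ccc1-c1c2ccccn2nc1-c1ccccc1` the forecaster reasoned that the substrate was an allyl-type radical with its spin shared between C4 and C6.

The change drawn is an attack of a carbon radical on an alkene that carries an acceptor group.

As drawn, C6 and C7 belong to a five-membered carbon ring, C7 carries the methylene carbon C4, and C6 carries a nitrogen of a six-membered ring with a carbonyl group. In the methyl acrylate, C3 is the terminal methylene and C5 is the carbon next to the ester group. One bond forms, C4-C3, and C3-C5 turns into a single bond. The product is drawn with its radical centre at C5.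

The forecaster pictured C4 as the exposed terminus of the radical. It expected attack at the unsubstituted end of the acrylate, and it expected the new radical at C5 to be stabilized by the ester group. The forecaster judged the allyl delocalization to be the main factor. Forming C4-C3 would sacrifice that stabilization and would gain only the weaker stabilization of a radical next to an ester. The step should therefore be only moderately exothermic, and its barrier should be clearly above that of a simple alkyl radical. The nitrogen on C6 was thought to add some further stabilization to the substrate, but the forecaster reasoned that this nitrogen donated only weakly. The forecaster assumed modest polar assistance that would lower the barrier a little. It pictured the two partners held together by dispersion and stacking, which would make them a fairly stable reference. The forecaster expected the tighter transition state to cost additional entropy, so the free energy barrier should exceed the electronic one. A mildly exothermic step should have a transition state somewhat later than that of reactive alkyl radicals. From this the forecaster inferred a value for the forming bond.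

The neural network potential OrbMol v2 provided both geometries and energies. For everything that comes next, numbers mean gas-phase free energy (1 atm, 298 K, low modes after Grimme), measured from the complex of the two partners.

The addition carries a barrier of 15.4 kcal/mol; the blind guess of 14.5 kcal/mol for the barrier ended up 0.9 kcal/mol too low. For the whole step the calculation finds a -7.2 kcal/mol reaction energy, between the path's two minima. The start is one located arrangement of the partners, in one conformer, which need not be the lowest.

The geometry of the changing bonds comes next. The acrylate carbons show C3-C5 measuring 1.33 Å at the path's start, a C3-C5 distance of 1.36 Å at the saddle point and a C3-C5 distance of 1.48 Å at the product end. The exocyclic carbon on the substrate side shows C7-C4 of length 1.36 Å at the path's reactant end, a C7-C4 distance of 1.42 Å in the transition structure and a C7-C4 distance of 1.49 Å at the product end of the path. Within the ring, the neighbouring pair has C6-C7 of length 1.41 Å in the path's first minimum, a C6-C7 distance of 1.35 Å at the transition state and a C6-C7 distance of 1.33 Å in the path's last minimum. The new bond comes to a C4-C3 distance of 1.55 Å at the product end. The same pair of carbons shows C4-C3 at 2.15 Å at the transition state; the guess of 2.25 Å for C4-C3 lay 0.10 Å too long. The potential approximates ωB97M-V/def2-TZVPD.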